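`C[C:6]1=[C:1](Br)[C:9](=[O:2])[C:7](=[O:5])[O:8]1>>C[C:6]([C:1](Br)=[C:9]=[O:2])=[O:8].[C-:7]#[O+:5]`

`C[C:6]1=[C:1](C(F)(F)F)[C:9](=[O:2])[C:7](=[O:5])[O:8]1>>C[C:6]([C:1](C(F)(F)F)=[C:9]=[O:2])=[O:8].[C-:7]#[O+:5]`

Taken from left to right as drawn, the one reaction is a loss of carbon monoxide from a furan-2,3-dione to an alpha-oxoketene and so is the other.

The bromo member and the trifluoromethyl member share one frame: the left-hand side is a single five-membered ring carrying a methyl group and two neighbouring carbonyl groups. The ring runs O8, C7, C9, C1, C6 and back to O8, with the ring double bond between C1 and C6, O5 on C7, O2 on C9 and the methyl group on C6. The right-hand side holds two molecules: carbon monoxide, made of C7 and O5, and the alpha-oxoketene, an open chain of C6, C1 and C9 with O8 on C6 and O2 on C9. O8-C7 and C7-C9 break, and that opens the ring. C1-C6 drops to a single bond. O8-C6 rises to a double bond, and so does C9-C1. C7-O5 is a triple bond on the right-hand side. The one group that differs is on C1: a bromine atom in the bromo member, a trifluoromethyl group in the trifluoromethyl member. On the left-hand side it sits on C1, an atom whose bonds to C6 and C9 both change, and next to C9, one end of the broken C7-C9. On the right-hand side it is still on C1, between C6 and C9.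

Gas phase and electronic energy are common to the four reaction energies; a reaction energy is, for both members, the difference between the separate, relaxed molecules of the two sides, left-hand side subtracted from right-hand side; the same structures, those optimised at B3LYP-D3(BJ)/def2-SVP, are used at both levels; two reaction energies within 1.0 kcal/mol of each other are too close to call; otherwise the more negative one is named as the lower.

At B3LYP-D3(BJ)/def2-SVP the reaction energy of the bromo member is 24.5 kcal/mol and that of the trifluoromethyl member 21.5 kcal/mol; the two differ by 3.0 kcal/mol, with the trifluoromethyl member the lower.

The reaction energies at B3LYP-D3(BJ)/def2-TZVP are 18.0 kcal/mol (the bromo member) and 15.0 kcal/mol (the trifluoromethyl member); the trifluoromethyl member's reaction energy is the lower of the two, by 3.0 kcal/mol.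

Run the trifluoromethyl member's reaction forwards and the bromo member's backwards, on paper: the energy of that exchange is the trifluoromethyl member's reaction energy less the bromo member's.

Putting B3LYP-D3(BJ)/def2-TZVP in place of B3LYP-D3(BJ)/def2-SVP shifts the bromo member's reaction energy by -6.5 kcal/mol and the trifluoromethyl member's by -6.5 kcal/mol: the difference stays at -3.0 kcal/mol, the same to the tenth.

Within the class (345 counted pairs from 238 reactions), by size, reaction energies shift by 6.5 kcal/mol in the median and differences change by 0.3 kcal/mol; eight in ten differences change by no more than 0.7 kcal/mol; a lower member is named at B3LYP-D3(BJ)/def2-SVP in 200 pairs; at B3LYP-D3(BJ)/def2-TZVP that member stays lower in 190, gives way in none, and the call is too close in 10; this pair was itself counted.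

If the pair is a new one of this class, take the difference as it stands at B3LYP-D3(BJ)/def2-SVP and use that value at B3LYP-D3(BJ)/def2-TZVP: eight pairs out of ten stay within 0.7 kcal/mol; in 190 of the 200 ranked pairs the lower member stays the same; one reaction energy alone shifts by 6.5 kcal/mol in the median, at least double the 0.3 kcal/mol of a difference; the counts compare one setting with the other and give no verdict on either level.

The rule holds exactly here: the difference is the same to the tenth at both settings; the trifluoromethyl member stays the lower member, at B3LYP-D3(BJ)/def2-SVP and at B3LYP-D3(BJ)/def2-TZVP.

How often such an estimate holds was counted on some computed cases of the class; for further cases it may hold less often.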